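Read the drawing for the groups on and next to the reacting atoms: `FC(F)c1ccc([C:6]2=[CH:9][C:8](=[O:5])[C:3](=[O:7])[O:10]2)cc1>>FC(F)c1ccc([C:6]([CH:9]=[C:8]=[O:5])=[O:10])cc1.[C-:3]#[O+:7]`. As drawn, from left to right, this step is a loss of carbon monoxide from a furan-2,3-dione to an alpha-oxoketene.

The reactant holds a five-membered ring of four carbons and one oxygen: C6, C9, C8, C3 and O10. C3 bears a carbonyl oxygen, O7, and stands between the ring oxygen O10 and C8. C8 bears another carbonyl oxygen, O5, and its other ring neighbour is C9, giving two carbonyl groups side by side. C9 carries one hydrogen and is joined by a double bond to C6. C6 carries a benzene ring, and a difluoromethyl group stands para to that link.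

Two bonds break, O10-C3 and C3-C8, and both are bonds to C3. C3 leaves with O7 as carbon monoxide, a molecule of two atoms, and the C3-O7 bond rises to a triple bond. The O10-C6 bond rises to a double bond, making the ring oxygen of the reactant the ketone oxygen of the open-chain product. The C9-C6 bond drops to a single bond, and the C8-C9 bond rises to a double bond. In the product, C8 has double bonds to both C9 and O5, and it is the ketene carbon of the chain.

The geometries are those optimised in the gas phase, and a solvent model enters by single-point energies on them; the level is B3LYP-D3(BJ)/def2-SVP throughout, and the kind of energy is electronic; the zero of every barrier is the reactant at its lowest located minimum. This step's barrier is 28.1 kcal/mol in the gas phase and 31.6 kcal/mol in a conductor-like polarizable continuum model of acetonitrile: the change of medium shifts the barrier by +3.5 kcal/mol. Taking the 368 counted steps of the class together, the median of the shifts is +3.1 kcal/mol, and +1.8 kcal/mol to +3.7 kcal/mol is the span of eight in ten; this step belongs to those counted and lies within that span. If a further step of this class is in question, the estimate of the barrier in the conductor-like model of acetonitrile is the value in the gas phase plus 3.1 kcal/mol, the margin being 1.3 kcal/mol, the farthest that the span runs from its median; the margin is as wide as the shift scatters in the class and says nothing of a model's accuracy. Worked through for this step, 28.1 kcal/mol plus 3.1 kcal/mol equals 31.2 kcal/mol; computed in the conductor-like model of acetonitrile, the barrier is 31.6 kcal/mol; the gap, 0.4 kcal/mol, lies inside the margin; the barrier in the gas phase, left as it is, lies 3.5 kcal/mol from the value computed in the conductor-like model of acetonitrile.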